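Which bonds have to be made and broken in `C/[N+:6]([CH2-:2])=[CH:5]\C#N.CO/[CH:3]=[CH:9]/C>>CO[C@H:3]1[CH2:2][N:6](C)[C@H:5](C#N)[C@@H:9]1C`, and between which labelled atoms?

The step drawn here, read from left to right, is a 1,3-dipolar cycloaddition of an azomethine ylide to an alkene.

Two bonds have to be made, C5-C9 and C2-C3, and no bond breaks. The ylide is the three-atom chain C2, N6, C5. N6 is its middle atom: it carries the positive formal charge and a methyl group, and it is drawn double-bonded to C5. C2 is a methylene end with the negative formal charge. C5 bears one hydrogen and the cyano group. The alkene has C3 and C9 as its two double-bonded carbons, each with one hydrogen; C3 bears the methoxy group and C9 a methyl group. C9-C3 drops to a single bond, and so does N6-C5. The product carries no formal charges. It is a five-membered ring of N6, C2, C3, C9 and C5, with nitrogen as its sole heteroatom, and C3, C5 and C9 are drawn as stereocentres.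

Every barrier here is an electronic energy at B3LYP-D3(BJ)/def2-SVP; nothing was optimised in a solvent model: the gas-phase geometries are kept, and the energy in such a model is computed on them as they are; barriers are heights above the separated molecules. The barrier of this step is 3.5 kcal/mol in the gas phase, 5.3 kcal/mol in a conductor-like polarizable continuum model of toluene, and the shift is +1.8 kcal/mol. Looking at all 112 counted steps of this class, this change of medium moves the barrier by +1.3 kcal/mol in the median; +1.0 kcal/mol to +1.9 kcal/mol covers eight of ten steps; this step, itself counted, lies within that span. When a further step of the class is taken up, add 1.3 kcal/mol to the value in the gas phase, and the result estimates that step's barrier in the conductor-like model of toluene; the margin that goes with the estimate is 0.6 kcal/mol, the farthest that the span runs from its median; that margin is on the change of medium alone. This step's barrier by the rule is 3.5 kcal/mol plus 1.3 kcal/mol, which is 4.8 kcal/mol; the calculation in the conductor-like model of toluene gives 5.3 kcal/mol, and that leaves 0.5 kcal/mol, inside the margin; had nothing been added, 1.8 kcal/mol would lie between the two.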